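The first thought on seeing the structures is of a five-membered ring closing: `[CH:4]#[N+:5][NH-:2].CCOC(=O)[C:3]1=[CH:1]CCCC1>>CCOC(=O)[C@@:3]12CCCC[C@@H:1]1[CH:4]=[N:5][NH:2]2`. As drawn, from left to right, this step is a 1,3-dipolar cycloaddition of a nitrile imine to an alkene. Partner A is `[CH:4]#[N+:5][NH-:2]`, which bears N2, C4 and N5, and partner B is `CCOC(=O)[C:3]1=[CH:1]CCCC1`, which bears C1 and C3. C1 and C3 both belong to the six-membered ring of partner B, and the ester group sits on C3. Two bonds form, C4-C1 and N2-C3, while C1-C3 drops to a single bond and C4-N5 drops from a triple to a double bond. The new ring therefore takes in all three atoms of partner A and both alkene carbons of partner B.

The forecaster reasoned that the ester group on C3 would pull density out of the double bond. It reasoned that electrons would flow from the filled orbital of partner A into the empty orbital of partner B. That empty orbital should have its largest lobe on C1, and the filled one should have its largest lobe on C4. The forecaster expected C4 to reach for C1 first. It judged that N2 would be delayed at C3 because that carbon carries the ester group and becomes a ring-fusion carbon. The forecaster concluded that C4-C1 would be the shorter forming bond at the transition state, and that N2-C3 would stay the longer one. It reasoned that the ester would conjugate with the alkene in the s-cis arrangement. The forecaster thought that the ring alkene and the forming quaternary centre would add to the barrier. It argued that the reaction would release a great deal of energy as the ring forms. It concluded that the transition state should be reached early, with both forming bonds still long.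

The energies come first among the results, and unless something else is named, barriers are counted from the complex of the two partners and given in electronic energy, in the gas phase, at ωB97M-V/def2-TZVP//B3LYP-D3(BJ)/def2-SVP. How high is the climb from the complex? With the saddle point and the minima on both sides kept as optimised at B3LYP-D3(BJ)/def2-SVP, the barrier in electronic energy above the complex of the two partners in the gas phase comes to 12.3 kcal/mol at B3LYP-D3(BJ)/def2-SVP, 15.5 kcal/mol at B3LYP/6-31G(d), 14.0 kcal/mol at M06-2X/def2-TZVP, 14.4 kcal/mol at ωB97X-D/def2-SVP and 13.4 kcal/mol at ωB97M-V/def2-TZVP. The blind forecast of 14.0 kcal/mol for the barrier in electronic energy above the complex of the two partners at ωB97M-V/def2-TZVP//B3LYP-D3(BJ)/def2-SVP in the gas phase came out 0.6 kcal/mol too high, which counts as a hit.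

The whole path, from one end to the other, comes with a reaction energy of -59.7 kcal/mol in electronic energy between the minima at the two ends of the path at ωB97M-V/def2-TZVP//B3LYP-D3(BJ)/def2-SVP in the gas phase. Reshaping the two molecules has a price on each side, and the electronic distortion energy of partner A at B3LYP-D3(BJ)/def2-SVP in the gas phase, 12.1 kcal/mol, is larger than that of partner B, 5.5 kcal/mol. Against that price the calculation sets an electronic interaction energy of -14.6 kcal/mol between the two distorted partners at the transition state at B3LYP-D3(BJ)/def2-SVP in the gas phase.

The geometry of the saddle point is the next matter. The optimised structure has C4-C1 at 2.19 Å at the transition state. The forecast of 2.15 Å for C4-C1 came out 0.04 Å too short, which counts as a hit. The other new bond stands as N2-C3 at 2.50 Å. The forecast of 2.50 Å for N2-C3 came out exactly right, which counts as a hit. For scale, the path ends with C4-C1 at 1.52 Å at the product end of the path and N2-C3 at 1.47 Å.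

Electron populations and bond orders remain to be read, and charges are IAO charges and bond orders are Wiberg bond orders in the IAO basis, at B3LYP-D3(BJ)/def2-SVP. Between the two molecules, partner A has given up 0.07 e of charge at the transition state, and partner B has taken up 0.07 e of charge at the transition state. On a single atom, the calculation records a charge of -0.27 e on C4 at the reactant end of the path and a charge of -0.11 e on C4 at the transition state.

Among the bonds present from the start, the saddle point carries a C1-C3 bond order of 1.53, a C4-N5 bond order of 2.12 and an N5-N2 bond order of 1.47. The two new contacts carry a C4-C1 bond order of 0.32 and an N2-C3 bond order of 0.18. Set against their full change, C4-C1 has made 32% of its change in bond order, and N2-C3 has made 18% of its change in bond order. On average the two forming bonds stand at 25% of their change in bond order. Along the path the bonds change in one stage. The blind forecast that the transition state would be early holds: this is an early transition state.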